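`C[O:2][CH:1]1ON[C:9](=O)[O:8]1`

A methoxy group, attached through O2, and a hydrogen sit on C1 in the reaction `C[O:2][CH:1]1ON[C:9](=O)[O:8]1>>C[O:2][C:9](=O)NO[CH:1]=[O:8]`. Its class: steps of two public data sets, computed anew, in which bonds between the same elements form, break and change their order in the same pattern. The reactant is a five-membered ring. Going round it from C1, the ring atoms are an unlabelled oxygen, a nitrogen that carries a hydrogen, the carbonyl carbon C9 and O8, and O8 is bonded back to C1. C1 therefore bears three oxygens, O2, O8 and the unlabelled ring oxygen, as well as its hydrogen. C9 bears its carbonyl oxygen, the ring nitrogen and O8. O8 is the one atom that bridges the two reacting carbons directly, while the oxygen and nitrogen of the ring link them on the other side. The methyl group stands on O2 and takes no part in the bond changes. Neither structure carries a formal charge, and the two have the same atoms, so the step is an isomerisation of a single molecule. Two bonds break and one forms: C1-O2 breaks, C9-O8 breaks and C9-O2 forms. C1-O8 rises to a double bond. The bond between the ring oxygen and the ring nitrogen is untouched, as are the bonds that join these two atoms to C1 and C9. At the saddle point the reacting atoms C1, O2, C9 and O8 form a ring of four atoms. The product is an open chain: C9 now bears the methoxy group, and C1 is a formyl carbon with O8 as its carbonyl oxygen.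

Both barriers are electronic energies in the gas phase, counted from the minimum at the reactant end of the path, on geometries from B3LYP-D3(BJ)/def2-SVP. At B3LYP/def2-SVP this step's barrier is 56.3 kcal/mol, at B3LYP-D3(BJ)/def2-SVP 55.7 kcal/mol: a move by -0.6 kcal/mol. Over 112 steps of the class, computed alike, that change has a median of -0.7 kcal/mol; its middle eight tenths run from -1.5 kcal/mol to -0.1 kcal/mol: this step lies inside that span. What to allow for on a next step of this class computed alike: 0.8 kcal/mol around the barrier at B3LYP/def2-SVP with the class's median added, as in eight of ten or more of these steps. For this step too the sum came within the allowance: 55.6 kcal/mol, 0.1 kcal/mol from its barrier at B3LYP-D3(BJ)/def2-SVP; with nothing added the two barriers lie 0.6 kcal/mol apart; this step is itself among the 112 steps counted.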